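Two bonds have to be made in `CC(=O)[CH:8]=[N+:1]=[N-:5].C1CC[C:7](=[S:9])CC1>>CC(=O)[C@H:8]1[N:1]=[N:5][C:7]2(CCCCC2)[S:9]1`: C8-S9 and N5-C7. Between the two sides of the drawing, C8-N1 drops to a single bond, and S9-C7 drops to a single bond; the atoms of each pair stay joined in the product.

As drawn, from left to right, this step is a 1,3-dipolar cycloaddition of a diazo compound to a thiocarbonyl group.

On the left, C8 carries a hydrogen and the acetyl group and is joined to N1, which bears the formal positive charge, while the terminal N5 bears the formal negative charge. In the partner, C7 belongs to a six-membered carbon ring and holds S9 by a double bond. On the right, a five-membered ring runs through C8, N1, N5, C7 and S9, C7 is shared with the six-membered ring, and no formal charges remain.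

At the saddle point of this step, the reacting atoms form a ring of five atoms. The shape is s-cis: the oxygen of the carbonyl group on C8 stands on the same side of its bond to C8 as the double bond C8-N1. That saddle point and the minima on both sides were optimised at B3LYP-D3(BJ)/def2-SVP in the gas phase; every other level is a single-point energy on those structures. What barrier does each level assign to this one saddle point? What reaction energy goes with it? And by how much does each barrier differ from the one at the level of the geometry?

Energies are given in electronic energy at B3LYP-D3(BJ)/def2-SVP in the gas phase and a barrier is counted from the separated molecules, unless something else is named. The starting figure is a 5.5 kcal/mol barrier above the separated molecules, in electronic energy at B3LYP-D3(BJ)/def2-SVP in the gas phase. The first single point returns a 14.7 kcal/mol barrier above the separated molecules, in electronic energy at B3LYP/6-31G(d)//B3LYP-D3(BJ)/def2-SVP in the gas phase. Another basis set on the same functional yields a 14.6 kcal/mol barrier above the separated molecules, in electronic energy at B3LYP/def2-SVP//B3LYP-D3(BJ)/def2-SVP in the gas phase. The last level, with its own functional and its own basis set, assigns a 9.2 kcal/mol barrier above the separated molecules, in electronic energy at M06-2X/6-311+G(d,p)//B3LYP-D3(BJ)/def2-SVP in the gas phase.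

Now the whole step, product against reactants. The level of the geometry has a reaction energy that comes to -23.1 kcal/mol between the separate, relaxed molecules of the two sides, in electronic energy at B3LYP-D3(BJ)/def2-SVP in the gas phase. The first single point yields a reaction energy that comes to -15.1 kcal/mol between the separate, relaxed molecules of the two sides, in electronic energy at B3LYP/6-31G(d)//B3LYP-D3(BJ)/def2-SVP in the gas phase. The second has a reaction energy that comes to -13.6 kcal/mol between the separate, relaxed molecules of the two sides, in electronic energy at B3LYP/def2-SVP//B3LYP-D3(BJ)/def2-SVP in the gas phase. The third assigns a reaction energy that comes to -26.3 kcal/mol between the separate, relaxed molecules of the two sides, in electronic energy at M06-2X/6-311+G(d,p)//B3LYP-D3(BJ)/def2-SVP in the gas phase.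

There remains the distance of each barrier from the starting figure, level by level. With B3LYP-D3(BJ)/def2-SVP as the reference, B3LYP/6-31G(d)//B3LYP-D3(BJ)/def2-SVP gives a barrier, counted from the separated molecules, that is 9.2 kcal/mol higher, in electronic energy in the gas phase. With B3LYP-D3(BJ)/def2-SVP as the reference, B3LYP/def2-SVP//B3LYP-D3(BJ)/def2-SVP gives a barrier, counted from the separated molecules, that is 9.1 kcal/mol higher, in electronic energy in the gas phase. With B3LYP-D3(BJ)/def2-SVP as the reference, M06-2X/6-311+G(d,p)//B3LYP-D3(BJ)/def2-SVP gives a barrier, counted from the separated molecules, that is 3.7 kcal/mol higher, in electronic energy in the gas phase.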